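I start with the frontier orbitals of the two molecules in `COC(=O)[CH:6]=[N+:8]=[N-:5].C/[N:2]=[CH:9]/CC(F)F>>COC(=O)[C@@H:6]1[N:8]=[N:5][N:2](C)[C@@H:9]1CC(F)F`. Partner A is `COC(=O)[CH:6]=[N+:8]=[N-:5]`, which bears N5, C6 and N8, and partner B is `C/[N:2]=[CH:9]/CC(F)F`, which bears N2 and C9. What follows is electronic energy at M06-2X/def2-TZVP on geometries from B3LYP-D3(BJ)/def2-SVP in the gas phase wherever nothing else is named, with each barrier counted from the complex of the two partners. Partner A has the HOMO of partner A at -6.8 eV at B3LYP-D3(BJ)/def2-SVP and the LUMO of partner A at -2.0 eV at B3LYP-D3(BJ)/def2-SVP. Partner B has the HOMO of partner B at -7.1 eV at B3LYP-D3(BJ)/def2-SVP and the LUMO of partner B at -0.5 eV at B3LYP-D3(BJ)/def2-SVP. Which pairing of a filled orbital with an empty one is the closer? The gap from the HOMO of partner B to the LUMO of partner A at B3LYP-D3(BJ)/def2-SVP, 5.1 eV, is smaller than the gap from the HOMO of partner A to the LUMO of partner B at B3LYP-D3(BJ)/def2-SVP, 6.3 eV. I note that and go to the structures.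

As drawn, from left to right, this step is a 1,3-dipolar cycloaddition of a diazo compound to an imine. C6 carries the ester group and one hydrogen, and it is double-bonded to N8, which bears a positive formal charge. N5, at the end of that chain, bears a negative formal charge. C9 is double-bonded to N2 and carries one hydrogen and the difluoroethyl group. N2 carries a methyl group.

Now the bonds. C6-C9 forms and N5-N2 forms, so a ring closes. The product ring has five atoms. C6-N8 drops to a single bond, and C9-N2 drops to a single bond. N8-N5 is drawn double on both sides. The drawing shows no bond breaking outright.

That leaves my questions. In how many stages does this happen? How long are the new bonds at the saddle point? How far has each come? How high is the climb, and where does it end?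

I take the stages. The path runs in one stage. Next, the geometry. The optimised structure has 2.07 Å for C6-C9 and 2.10 Å for N5-N2 at the transition state. The path ends with a C6-C9 distance of 1.55 Å at the product end of the path and an N5-N2 distance of 1.36 Å.

Now progress. Bond orders are Wiberg bond orders in the IAO basis and charges are IAO charges, at B3LYP-D3(BJ)/def2-SVP. The saddle point carries a C6-C9 bond order of 0.46 at the transition state and an N5-N2 bond order of 0.37. The three old bonds stand at a C6-N8 bond order of 1.13, a C9-N2 bond order of 1.47 and an N8-N5 bond order of 2.33. C6-C9 stands at 48% of its change in bond order, and N5-N2 stands at 32% of its change in bond order. On average the two forming bonds stand at 40% of their change in bond order, and the transition state is early.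

Which way has charge moved by then? Partner A has given up 0.08 e of charge at the transition state, and partner B has taken up 0.08 e of charge at the transition state.

What does it cost to bend each partner into shape? The electronic distortion energy of partner A at B3LYP-D3(BJ)/def2-SVP in the gas phase, 28.7 kcal/mol, is larger than that of partner B, 11.7 kcal/mol. Against that stands an electronic interaction energy of -22.2 kcal/mol between the two distorted partners at the transition state at B3LYP-D3(BJ)/def2-SVP in the gas phase.

I come to the height. The climb comes out as a barrier of 28.1 kcal/mol in electronic energy above the complex of the two partners at M06-2X/def2-TZVP//B3LYP-D3(BJ)/def2-SVP in the gas phase. Where does the step end? The calculation closes it with a reaction energy of -11.4 kcal/mol in electronic energy between the minima at the two ends of the path at M06-2X/def2-TZVP//B3LYP-D3(BJ)/def2-SVP in the gas phase.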